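I begin with the drawing: `o1nc(cc1)-c1n(nc(c1)-c1n[c:8](c(cn1)Cl)[O-:9])Cc1c(F)cccc1.Fc1ccc([CH2:4][Br:5])cc1>>c1(Cl)cnc(-c2cc(-c3nocc3)n(Cc3ccccc3F)n2)n[c:8]1[O:9][CH2:4]c1ccc(cc1)F.[Br-:5]`. O9 sits on C8 of a six-membered pyrimidine ring and bears the formal negative charge. C8 has a ring nitrogen on one side and the ring carbon with the chlorine on the other. C4 is a methylene carbon. It carries Br5 and a benzene ring with fluorine para to C4. I call the anion the substrate and its partner the fluorobenzyl bromide. One bond must form: O9-C4. One bond must break: C4-Br5. That settles the bonds.

In kind, the step is a displacement of halide from an alkyl halide by an aryloxide.

Now, what would one expect from these structures? The forecaster reasoned that the charge on O9 was spread over the electron-poor ring, so O9 should be a weak nucleophile for an oxyanion. It reasoned that the chlorine and the pyrazolyl substituent would reduce that charge further. The forecaster expected this to raise the barrier above that of a simple phenoxide. The forecaster thought the benzylic carbon would help. It reasoned that a weak nucleophile would give a fairly balanced and somewhat loose transition state. The forecaster expected C4-Br5 to stretch and O9-C4 to stay well beyond its final length.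

Now the geometry. The reactant side has C4-Br5 at 1.98 Å at the path's start. The optimised saddle point has 2.12 Å for O9-C4 and 2.50 Å for C4-Br5 at the saddle, with an angle O9-C4-Br5 of 165° in the transition structure. On the product side I find O9-C4 of length 1.45 Å at the end of the path. The blind guess of 2.02 Å for O9-C4 in the transition state lay 0.10 Å too short. Turning to the breaking bond, the forecast of 2.38 Å for C4-Br5 ended up 0.12 Å too short.

How far has each bond changed? The charges and the Wiberg bond orders are those of GFN2-xTB. At the saddle point I read an O9-C4 bond order of 0.27 at the transition state and a C4-Br5 bond order of 0.49.

Which way does charge flow? The substrate has given up charge at the saddle point, and the fluorobenzyl bromide has taken up charge at the transition state.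

Now I need the height of the climb. The source of both geometries and energies is the neural network potential OrbMol v2. Barriers start from the partners' complex, as gas-phase electronic energy, unless said otherwise. The step comes out with a 16.5 kcal/mol barrier. The blind forecast of 16.0 kcal/mol for the barrier turned out 0.5 kcal/mol too low. The barrier comes from a single initial conformer. The potential approximates ωB97M-V in def2-TZVPD.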